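`C[C@@:9]1(c2ccncc2)[CH:3]=[CH:7][C:2]1=O`

A methyl group and a pyridine ring, joined through the carbon opposite its nitrogen, sit on C9, and a carbonyl oxygen sits on its ring neighbour C2: you have `C[C@@:9]1(c2ccncc2)[CH:3]=[CH:7][C:2]1=O>>C/[C:9](c1ccncc1)=[CH:3]/[CH:7]=[C:2]=O` in front of you. As drawn, from left to right, this step is an electrocyclic ring opening of a cyclobutenone to a vinylketene. What do you see in the reactant? Four carbons make up the ring, C9, C3, C7 and C2 in that order, and C2 closes back onto C9. C3 and C7 each carry one hydrogen and share the double bond of the ring, with C7 next to the carbonyl carbon and C3 next to the quaternary carbon C9. Which bond goes? C2-C9 breaks, and the ring becomes an open chain. And the remaining ring bonds? C3-C9 rises to a double bond, C2-C7 rises to a double bond, and C7-C3 drops to a single bond. What does C2 hold in the product? It has two double bonds, one to its oxygen and one to C7. Counted from the minimum at the reactant end of the path: electronic energies, gas phase, geometries from B3LYP-D3(BJ)/def2-SVP throughout. At B3LYP/def2-SVP this step's barrier is 23.9 kcal/mol, at B3LYP-D3(BJ)/def2-SVP 23.4 kcal/mol: a move by -0.5 kcal/mol. Among the 96 steps of its class computed alike the median move is -0.6 kcal/mol; between -1.0 kcal/mol and -0.3 kcal/mol lie eight of ten: this step lies inside that span. For a next step of this class computed alike, add the class's median to its barrier at B3LYP/def2-SVP and allow 0.4 kcal/mol either way for the barrier at B3LYP-D3(BJ)/def2-SVP: eight of ten or more of the counted steps lay inside. Taken as it is, this step's barrier at B3LYP/def2-SVP misses the one at B3LYP-D3(BJ)/def2-SVP by 0.5 kcal/mol; with the median added the sum reads 23.3 kcal/mol and misses by 0.1 kcal/mol: within the allowance. This step does not belong to the 96 steps counted.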